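Look at the reactant with me, `O=[N+]([O-])[C:4](=[CH2:7])/[CH:6]=[CH:5]\[CH3:2]`, and read it as drawn. C4 carries the nitro group and a double bond to the methylene end C7. C4 is also joined to C6, which is double-bonded to C5, and C5 bears the methyl carbon C2 with the hydrogen H2. Now the product, `O=[N+]([O-])/[C:4]([CH3:7])=[CH:6]/[CH:5]=[CH2:2]`. Where has H2 gone? It sits on C7, which has become a methyl group on the carbon that bears the nitro group, and C2 is now a terminal methylene.

Let us list what has to change. H2-C2 breaks, and H2-C7 forms. The carbon skeleton answers in the same step: C2-C5 rises to a double bond, C5-C6 drops to a single bond, C6-C4 rises to a double bond, and C4-C7 drops to a single bond. One hydrogen travels from one end of the chain to the other, and the double bonds shift along with it.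

How high is the saddle point of this hydrogen shift, and how far does the answer depend on the level you ask? Before any energy you need the convention: the level is B3LYP-D3(BJ)/def2-SVP in the gas phase and the energies are given in electronic energy, unless something else is named; a barrier is counted from the reactant at its lowest located minimum. The saddle point and both minima were optimised there, and every other level is a single point on those geometries.

We take the shifts in turn, beginning with the neighbour that has the same functional name. In the calculation, going from B3LYP-D3(BJ)/def2-SVP to B3LYP/6-31G(d)//B3LYP-D3(BJ)/def2-SVP, in electronic energy in the gas phase, raises the barrier, counted from the reactant at its lowest located minimum, by 2.0 kcal/mol (this shift includes the effect of dropping the dispersion correction). What of the two levels that share the next functional name? With the first basis set, going from B3LYP-D3(BJ)/def2-SVP to M06-2X/6-311+G(d,p)//B3LYP-D3(BJ)/def2-SVP, in electronic energy in the gas phase, raises the barrier, counted from the reactant at its lowest located minimum, by 3.6 kcal/mol. With the second, going from B3LYP-D3(BJ)/def2-SVP to M06-2X/def2-TZVP//B3LYP-D3(BJ)/def2-SVP, in electronic energy in the gas phase, raises the barrier, counted from the reactant at its lowest located minimum, by 3.9 kcal/mol. Two levels remain. For one of them, going from B3LYP-D3(BJ)/def2-SVP to PBE0-D3(BJ)/def2-TZVP//B3LYP-D3(BJ)/def2-SVP, in electronic energy in the gas phase, lowers the barrier, counted from the reactant at its lowest located minimum, by 1.1 kcal/mol. For the other, going from B3LYP-D3(BJ)/def2-SVP to ωB97X-D/def2-TZVP//B3LYP-D3(BJ)/def2-SVP, in electronic energy in the gas phase, raises the barrier, counted from the reactant at its lowest located minimum, by 3.7 kcal/mol.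

And what does the step give back once H2 has arrived on C7? At the geometry's own level the computed result is a reaction energy of -5.9 kcal/mol in electronic energy between the separate, relaxed molecules of the two sides at B3LYP-D3(BJ)/def2-SVP in the gas phase. A single point gives a reaction energy of -5.1 kcal/mol in electronic energy between the separate, relaxed molecules of the two sides at M06-2X/def2-TZVP//B3LYP-D3(BJ)/def2-SVP in the gas phase.

Now you can write the barriers themselves side by side in your notes: the barrier in electronic energy above the reactant at its lowest located minimum in the gas phase, always with the saddle point and the minima on both sides as optimised at B3LYP-D3(BJ)/def2-SVP, comes to 31.4 kcal/mol at B3LYP-D3(BJ)/def2-SVP, 33.4 kcal/mol at B3LYP/6-31G(d), 35.0 kcal/mol at M06-2X/6-311+G(d,p), 35.3 kcal/mol at M06-2X/def2-TZVP, 30.3 kcal/mol at PBE0-D3(BJ)/def2-TZVP and 35.1 kcal/mol at ωB97X-D/def2-TZVP.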